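What could the forecaster see? It saw the structures of the two molecules, the bonds that change, the level, the medium and what was asked. It saw no number of the calculation: no energy, no length and no bond order.

What is drawn? The reaction is `C[NH:9][CH2:5][NH:4]N.[H]/[N:2]=[N:6]\[H]>>C[NH:9][NH:6][NH2:2].N[N:4]=[CH2:5]`. Here partner A is `C[NH:9][CH2:5][NH:4]N`, which bears N4, C5, H4 and N9, and partner B is `[H]/[N:2]=[N:6]\[H]`, which bears N2 and N6. In partner A the methylene carbon C5 stands between N9, which carries the methyl group, and N4, which carries H4 and an amino group. Partner B has one hydrogen on each of its two doubly bonded nitrogens.

Which bonds change? N2-H4 and N6-N9 form, while H4-N4 and N9-C5 break. C5-N4 rises to a double bond and N6-N2 drops to a single bond. The reacting atoms N2, N6, N9, C5, N4 and H4 form a ring of six atoms at the transition state.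

What did the forecaster make of this? The forecaster pictured a single concerted transfer. It reasoned that the electrons of N9-C5 would collapse onto C5 and N4 to make the new double bond. The forecaster argued that the lone pair on N4 should help the loss of N9 from C5, and that the amino group on N4 should make that nitrogen a better donor. The methyl group should raise the nucleophilicity of N9 toward N6. The weak pi bond of partner B should also help. Against this, the forecaster reasoned that a nitrogen-nitrogen single bond would form at the cost of a stronger carbon-nitrogen bond. The forecaster concluded that these opposing effects would fix the height of the barrier.

What should the saddle point look like? The forecaster pictured H4 roughly midway between N4 and N2. N9-C5 should be stretched but still unsevered, since the developing double bond at C5 would pull the geometry along. The forecaster reasoned that breaking and forming would be balanced and that the reaction would be close to thermoneutral. The transition state should then be central.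

How high is the barrier? The level is M06-2X/def2-TZVP//B3LYP-D3(BJ)/def2-SVP in the gas phase and the energies are given in electronic energy, unless something else is named; a barrier is counted from the separated molecules. The barrier in electronic energy above the separated molecules in the gas phase, always with the saddle point and the minima on both sides as optimised at B3LYP-D3(BJ)/def2-SVP, comes to 40.4 kcal/mol at B3LYP-D3(BJ)/def2-SVP, 51.5 kcal/mol at ωB97M-V/def2-TZVP and 50.1 kcal/mol at M06-2X/def2-TZVP, and the blind forecast of 38.0 kcal/mol for the barrier in electronic energy above the separated molecules at M06-2X/def2-TZVP//B3LYP-D3(BJ)/def2-SVP in the gas phase came out 12.1 kcal/mol too low. Between the two sides of the reaction lies a 4.1 kcal/mol reaction energy in electronic energy between the separate, relaxed molecules of the two sides at M06-2X/def2-TZVP//B3LYP-D3(BJ)/def2-SVP in the gas phase.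

What does each partner pay for the shape of the saddle point? The electronic distortion energy of partner B at B3LYP-D3(BJ)/def2-SVP in the gas phase, 16.3 kcal/mol, is smaller than that of partner A, 53.3 kcal/mol. Against that stands an electronic interaction energy of -29.1 kcal/mol between the two distorted partners at the transition state at B3LYP-D3(BJ)/def2-SVP in the gas phase.

Which frontier orbitals stand closer? The gap from the HOMO of partner A to the LUMO of partner B at B3LYP-D3(BJ)/def2-SVP, 4.4 eV, is smaller than the gap from the HOMO of partner B to the LUMO of partner A at B3LYP-D3(BJ)/def2-SVP, 8.0 eV.

What moves at the saddle point? The calculation finds a single imaginary frequency of 1177i cm-1. Of the stretching of the four forming and breaking bonds in the imaginary mode, H4-N4 makes up 55%, and of the stretching of the four forming and breaking bonds in the imaginary mode, N2-H4 makes up 42%.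

Where does H4 stand? The optimised structures show an H4-N4 distance of 1.02 Å at the reactant end of the path and an H4-N4 distance of 1.40 Å at the transition state. Toward N2 the saddle point has an N2-H4 distance of 1.21 Å. The forecast of 1.30 Å for N2-H4 came out 0.09 Å too long, which counts as a hit.

What of the heavy atoms? N9 leaves C5 for N6. The computed path has an N9-C5 distance of 1.48 Å at the reactant end of the path and an N9-C5 distance of 1.72 Å at the transition state. For this bond, the forecast of 1.95 Å for N9-C5 came out 0.23 Å too long. On the forming side the saddle point has an N6-N9 distance of 1.76 Å, and the path closes with an N6-N9 distance of 1.42 Å at the product end of the path.

How far have the bonds come? The bond orders are of Wiberg's kind, in the IAO basis, at B3LYP-D3(BJ)/def2-SVP. N2-H4 has covered 58% of the way to its product bond order at the transition state, and H4-N4 has covered 59% of the way to its product bond order. N6-N9 has covered 64% of the way to its product bond order, and N9-C5 has covered 33% of the way to its product bond order. The four forming and breaking bonds have made 53% of their change in bond order on average, with a synchronicity of 0.87 at the transition state. Along the path the bonds change in one stage. On the look of the transition state, the blind forecast that the transition state would be central holds: this is a central transition state.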